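Student: Here is the step, `C[C:7](=[CH2:3])[N-:8][N+:5]#[C:1]c1cc(F)cc(F)c1>>C[C:7]1=[N:8][N:5]=[C:1](c2cc(F)cc(F)c2)[CH2:3]1`: which bonds change, and how high is the barrier?

Tutor: Start with the bonds, reading the labels across the arrow. C1-C3 forms. It is the one new bond in the drawing, and no bond breaks outright. The chain runs C3, C7, N8, N5, C1, so the new bond joins its two ends. C1 carries the difluorophenyl ring, C3 is the methylene end of the vinyl group, and C7 carries the methyl group. Around the new bond the drawn bonds shift: C7-C3 drops to a single bond, N8-C7 rises to a double bond, and C1-N5 drops to a double bond. The product, `CC1=NN=C(c2cc(F)cc(F)c2)C1`, holds a five-membered ring.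

As drawn, from left to right, this step is a 1,5-electrocyclisation of an N-vinyl nitrile imine.

Now for what the drawing leaves open. How close have C1 and C3 come at the transition state? How high is the barrier, and where does the step end?

Take the distance. The calculation has C1-C3 measuring 2.41 Å at the transition state, against C1-C3 measuring 1.50 Å at the product end of the path.

For the next question we need a measure: bond orders are Wiberg bond orders in the IAO basis and charges are IAO charges, at B3LYP-D3(BJ)/def2-SVP. How far has each bond come on that measure? The new bond shows a bond order of 0.32 for C1-C3 at the transition state. C1-C3 stands at 27% of its change in bond order. In the vinyl part the optimised structure has a bond order of 1.54 for C7-C3 and a bond order of 1.30 for N8-C7. Toward the other end of the chain it has a bond order of 1.98 for C1-N5 and a bond order of 1.37 for N8-N5.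

Does charge pile up on either end of the forming bond along the way? At one end we find a charge of 0.05 e on C1 at the reactant end of the path and a charge of 0.04 e on C1 at the transition state. At the other end we find a charge of -0.38 e on C3 at the reactant end of the path and a charge of -0.38 e on C3 at the transition state.

Where between reactant and product does this point lie? The transition state is early, and along the path the bonds change in one stage.

Now the energies. The level is ωB97M-V/def2-TZVP//B3LYP-D3(BJ)/def2-SVP in the gas phase and the energies are given in free energy (low modes after Grimme, 1 atm), unless something else is named; a barrier is counted from the minimum at the reactant end of the path. The calculation puts this step at a 13.5 kcal/mol barrier at ωB97M-V/def2-TZVP//B3LYP-D3(BJ)/def2-SVP in the gas phase, in free energy (low modes after Grimme, 1 atm), above the minimum at the reactant end of the path. The step ends with a -50.3 kcal/mol reaction energy at ωB97M-V/def2-TZVP//B3LYP-D3(BJ)/def2-SVP in the gas phase, in free energy (low modes after Grimme, 1 atm), between the minima at the two ends of the path.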